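In the reaction `C[N:5]([SiH3:4])[C:1](c1ccc(Cl)cc1)=[O:2]>>C/[N:5]=[C:1](\c1ccc(Cl)cc1)[O:2][SiH3:4]`, nitrogen N5 of the reactant bears a methyl group and a silyl group, and the neighbouring carbonyl carbon C1 bears a benzene ring with a chlorine atom para to C1. As drawn, from left to right, this step is a 1,3-shift of a silyl group from nitrogen to oxygen. The reactant is a neutral tertiary amide: N5 has three single bonds, to the methyl carbon, to Si4 and to C1, while O2 is doubly bonded to C1 and has no other partner. Si4 carries three hydrogen atoms besides its bond to N5, and these three hydrogen atoms stay on it in the product. The methyl group stays on N5, and the benzene ring stays on C1. The chlorine atom is attached to a ring carbon, and no bond of the ring or of the chlorine atom is among those that change. Reactant and product are isomers, and neither side carries a formal charge. N5 and O2 are both bonded to C1, so the silyl group passes between two neighbours of the same carbon. Four bonds change, all of them among Si4, N5, C1 and O2. The Si4-N5 bond breaks and the Si4-O2 bond forms. In the same step, C1-O2 drops to a single bond and N5-C1 rises to a double bond. The product `C/[N:5]=[C:1](/[O:2][SiH3:4])c1ccc(Cl)cc1` is a neutral silyl imidate: O2 now bears Si4 and C1, N5 bears the methyl group and is doubly bonded to C1, and C1 bears the ring, O2 and N5. Both barriers are electronic energies in the gas phase, counted from the reactant at its lowest located minimum, on geometries from B3LYP-D3(BJ)/def2-SVP. At M06-2X/def2-TZVP this step's barrier is 10.8 kcal/mol, at ωB97M-V/def2-TZVP 10.0 kcal/mol: a move by -0.8 kcal/mol. In its class, 137 steps computed alike, the same change comes to -1.3 kcal/mol in the median and to between -1.7 kcal/mol and -0.6 kcal/mol in eight of ten: this step lies inside that span. What to allow for on a next step of this class computed alike: 0.7 kcal/mol around the barrier at M06-2X/def2-TZVP with the class's median added, as in eight of ten or more of these steps. For this step the sum is 9.5 kcal/mol and the barrier at ωB97M-V/def2-TZVP 10.0 kcal/mol: 0.5 kcal/mol apart, within the allowance; taken as it is, the barrier at M06-2X/def2-TZVP misses that at ωB97M-V/def2-TZVP by 0.8 kcal/mol; this step is one of the 137 steps counted.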